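What sits on and next to the reacting atoms of the reactant, `CO[C:3](=[CH2:8])[O:4][CH2:1][C:6](C(C)C)=[CH2:5]`? C3 carries a methoxy group and O4, and a double bond joins it to the methylene carbon C8. O4 links C3 to the methylene carbon C1. C1 is bonded to C6, which bears an isopropyl group and a double bond to the methylene carbon C5. The molecule is a ketene acetal.

What stands on the other side of the arrow? The product is a methyl ester with a terminal alkene, `CO[C:3]([CH2:8][CH2:5][C:6](C(C)C)=[CH2:1])=[O:4]`. Its carbon chain runs from C3 through C8 and C5 to C6, and C1 is now a methylene end on C6.

As drawn, from left to right, this step is a Claisen-type [3,3]-sigmatropic rearrangement of an allyl vinyl or allyl aryl ether, sulfide or amine.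

Which bonds change, and between which atoms? C8-C5 forms, joining two methylene carbons. O4-C1 breaks, and that separates C1 from the oxygen. C3-O4 rises to a double bond, which gives the carbonyl group of the ester. C8-C3 drops to a single bond. C6-C5 drops to a single bond. C1-C6 rises to a double bond.

No structure was relaxed in a solvent model: each such model acts on the gas-phase geometries as they are; one level serves throughout, B3LYP-D3(BJ)/def2-SVP, and the energies are electronic; as its zero a barrier has the reactant at its lowest located minimum. This step's barrier is 22.5 kcal/mol in the gas phase and 22.2 kcal/mol in a conductor-like polarizable continuum model of toluene; that makes a shift of -0.3 kcal/mol. With 2,229 steps of this class counted, this change of medium moves the barrier by -0.6 kcal/mol in the median; -1.1 kcal/mol to -0.1 kcal/mol covers eight of ten steps; this step belongs to those counted and lies within that span. If a further step of this class is in question, take 0.6 kcal/mol off the value in the gas phase, and the result estimates that step's barrier in the conductor-like model of toluene, plus or minus 0.5 kcal/mol, the farthest that the span runs from its median; the margin is on the shift alone, not on how true the continuum model is; with 0.5 kcal/mol of margin on 0.6 kcal/mol, eight cases of ten share the sign of the shift, while its size runs from -1.1 kcal/mol to -0.1 kcal/mol. Worked through for this step, 22.5 kcal/mol less 0.6 kcal/mol equals 21.9 kcal/mol, and the calculation in the conductor-like model of toluene has 22.2 kcal/mol, so that 0.3 kcal/mol lies between the two, inside the margin; the barrier in the gas phase, left as it is, lies just as far from the value computed in the conductor-like model of toluene, 0.3 kcal/mol. This step's numbers are for its boat transition state, which lies above the chair.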